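`C1C[C:10]([CH-:9][N+:8](C2CC2)=[CH2:7])=[C:3]([CH3:5])C1>>C1C/[C:10](=[CH:9]/[N:8](C2CC2)[CH3:7])[C:3](=[CH2:5])C1`

`c1coc([N+:8](=[CH2:7])[CH-:9][C:10]2=[C:3]([CH3:5])CCC2)c1>>c1coc([N:8]([CH3:7])/[CH:9]=[C:10]2/CCC[C:3]2=[CH2:5])c1`

The two reactions drawn here belong to one class: read from left to right, each is a [1,6] shift of hydrogen from a methyl group, cis to the dipole on the far carbon of the vinyl group, to the methylene end of a vinyl azomethine ylide, giving an N-methyl-1-aminodiene.

The core is the same in the cyclopropyl member and the 2-furyl member. Each starting molecule has a five-membered carbon ring with one double bond in it. C3 and C10 are the two carbons of that double bond. C3 carries the methyl carbon C5. C10 carries the ylide chain: C9 with a formal minus charge, then N8 with a formal plus charge, then the methylene carbon C7, double-bonded to N8. In both reactions one bond forms and one breaks: H5-C5 breaks and H5-C7 forms. C5-C3 rises to a double bond, and C10-C9 rises to a double bond. C3-C10 drops to a single bond, and N8-C7 drops to a single bond.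

The one change is the third group on N8: a three-membered carbon ring in the cyclopropyl member, and a furan ring joined through the carbon beside its oxygen in the 2-furyl member. That group sits on N8, next to C7, the atom that gains the new bond to H5. Each product is a neutral aminodiene. Its ring carries two double bonds pointing out of it, one at C3 to C5 and one at C10 to C9, and N8 now holds C7 as a methyl group.

A gap is called only where it is larger than 1.0 kcal/mol; one set of geometries, from B3LYP-D3(BJ)/def2-SVP, serves both kinds of energy, and the harmonic frequencies come from there too; the two barriers have the same kind of zero: the reactant at its lowest located minimum; all barriers here come from one level, B3LYP-D3(BJ)/def2-SVP, in the gas phase; the free energies are for 298.15 K, each molecule taken as an ideal gas at 1 atm.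

For the cyclopropyl member the barrier in electronic energy is 5.5 kcal/mol, for the 2-furyl member it is 2.3 kcal/mol: the two lie 3.2 kcal/mol apart, and the 2-furyl member has the lower barrier.

The cyclopropyl member comes to a barrier of 4.9 kcal/mol in free energy, the 2-furyl member to one of 1.6 kcal/mol; the 2-furyl member's is the lower by 3.3 kcal/mol.

The cyclopropyl member's barrier moves by -0.6 kcal/mol from electronic energy to free energy, the 2-furyl member's by -0.7 kcal/mol; the 2-furyl member's barrier less the cyclopropyl member's makes a gap of -3.2 kcal/mol before the change and of -3.3 kcal/mol after, a move of 0.1 kcal/mol.

Among 41 counted pairs that 49 reactions of the class form, barriers move by 0.5 kcal/mol in the median, gaps by 0.4 kcal/mol, each taken without its sign; in eight of ten pairs the gap moves by 1.0 kcal/mol at most; among the 23 pairs with a called gap in electronic energy the order is the same in free energy for 17, the other way round for none and too close to call for 6; this pair is among those counted.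

Where a further pair of the class comes in, carry the gap over from electronic energy to free energy unchanged and allow 1.0 kcal/mol, which covers eight cases of ten; a single barrier moves further, though by less than twice as much: 0.5 kcal/mol in the median against 0.4 kcal/mol; how true the harmonic treatment is lies outside these numbers.

Here the gap moves by 0.1 kcal/mol, which is within the allowance of 1.0 kcal/mol; the 2-furyl member has the lower barrier in electronic energy and in free energy alike: the order holds.

How often such an estimate holds was counted on some computed cases of the class; for further cases it may hold less often.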